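I start with what is drawn. The diazo partner is `[CH2:8]=[N+:1]=[N-:9]`. C8 is a bare methylene end, N1 stands in the middle, and N9 is the terminal nitrogen. The alkene partner is `COC[CH:4]=[CH2:2]`. C4 carries the methoxymethyl arm, and C2 is a bare methylene end. So one alkene carbon has a branch and the other has only hydrogens.

Two ends meet two ends, and that gives a fork. I take one pairing: C8-C4 forms and N9-C2 forms. The branched carbon ends up bonded to C8, and this is the substituted carbon at carbon path, `[CH2:8]=[N+:1]=[N-:9].COC[CH:4]=[CH2:2]>>COC[C@H:4]1[CH2:8][N:1]=[N:9][CH2:2]1`. Now the other pairing: C8-C2 forms and N9-C4 forms. The branched carbon ends up bonded to N9, and this is the substituted carbon at nitrogen path, `[CH2:8]=[N+:1]=[N-:9].COC[CH:4]=[CH2:2]>>COC[C@H:4]1[N:9]=[N:1][CH2:8][CH2:2]1`. On both paths C8-N1 drops to a single bond and the bond between C2 and C4 drops to a single bond. Either way a ring of five atoms closes.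

Which pairing has the lower barrier? A forecaster looked at these structures with no numbers. The forecaster reasoned that the bond at C8 would be the more advanced of the two new bonds. It thought that C8 would therefore sit best on the bare C2. It reasoned that N9 would form a longer bond and would tolerate the branch on C4. The forecaster argued that C8 would be the electron-rich end and that C4 would accommodate partial positive character. The forecaster expected that the substituted carbon at nitrogen path would have the lower barrier.

The level is ωB97M-V/def2-TZVP//B3LYP-D3(BJ)/def2-SVP in the gas phase and the energies are given in electronic energy, unless something else is named; a barrier is counted from the separated molecules. On the barriers, the blind forecast that the substituted carbon at nitrogen path would have the lower barrier does not hold: the barrier in electronic energy above the separated molecules at ωB97M-V/def2-TZVP//B3LYP-D3(BJ)/def2-SVP in the gas phase on the substituted carbon at nitrogen path, 15.7 kcal/mol, and that on the substituted carbon at carbon path, 15.0 kcal/mol, are about the same. I set the two side by side: the barrier in electronic energy above the separated molecules at ωB97M-V/def2-TZVP//B3LYP-D3(BJ)/def2-SVP in the gas phase of the substituted carbon at carbon path and that of the substituted carbon at nitrogen path lie 0.7 kcal/mol apart, which counts as about the same. The substituted carbon at carbon path and the substituted carbon at nitrogen path lie too close to name a winner.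

Next I go to the saddle points. At each one the reacting atoms form a ring of five atoms. How far have the new bonds come? The bond orders are of Wiberg's kind, in the IAO basis and the charges are IAO charges, at B3LYP-D3(BJ)/def2-SVP. C8-C4 has made 36% of its change in bond order at the transition state of the substituted carbon at carbon path, and N9-C2 has made 30% of its change in bond order. Across the fork, C8-C2 has made 37% of its change in bond order at the transition state of the substituted carbon at nitrogen path, and N9-C4 has made 28% of its change in bond order. The transition state is early in both paths.

I turn to the diazo ends: the two paths are about the same in the charge on C8 and the charge on N9, all at the transition state. That leaves the alkene carbons. One saddle point has C4 with a charge of -0.14 e at the transition state of the substituted carbon at carbon path and C2 with a charge of -0.33 e. The other has C4 with a charge of -0.18 e at the transition state of the substituted carbon at nitrogen path and C2 with a charge of -0.29 e.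

Now the two rings at the end of the paths. The reaction energy in electronic energy between the separate, relaxed molecules of the two sides at ωB97M-V/def2-TZVP//B3LYP-D3(BJ)/def2-SVP in the gas phase on the substituted carbon at nitrogen path, -40.9 kcal/mol, and that on the substituted carbon at carbon path, -40.5 kcal/mol, are about the same. I take one more look at the barriers, this time from the method that gave the structures: the barrier in electronic energy above the separated molecules at B3LYP-D3(BJ)/def2-SVP in the gas phase on the substituted carbon at nitrogen path, 12.0 kcal/mol, and that on the substituted carbon at carbon path, 11.1 kcal/mol, are about the same.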